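`C[CH:8]([CH3:4])[CH:5](N)[CH:1]=O`

Let us put the fork on the board. Both channels begin with the same reactant, `C[CH:8](C)[CH:5](N)[CH:1]=O`: an aldehyde carbon C1, next to it C5 with the amino group, and next to that C8, which bears two methyl groups and the hydrogen H8. In both channels the formyl group on C1 comes off C5 and takes something from C8 with it. What differs is the passenger. In channel 2 it is the hydrogen, and we write `C[CH:8](C)[CH:5](N)[CH:1]=O>>C[C:8](C)=[CH:5]N.O=[CH2:1]`. In channel 1 it is one of the methyl groups, C4, and we write `C[CH:8]([CH3:4])[CH:5](N)[CH:1]=O>>C/[CH:8]=[CH:5]\N.O=[CH:1][CH3:4]`.

We go through the bonds one channel at a time. In channel 2, C5-C1 breaks, C8-H8 breaks, and C1-H8 forms; in the drawn product C5-C8 rises to a double bond, and the two molecules on the product side are `C[C:8](C)=[CH:5]N` and `[CH2:1]=O`. In channel 1, C5-C1 breaks again, C8-C4 breaks, and C4-C1 forms; C5-C8 again rises to a double bond, and we get `C/[CH:8]=[CH:5]\N` and `[CH3:4][CH:1]=O`. In each channel the reacting atoms form a ring of four atoms at the transition state, with H8 as the fourth corner in one and C4 in the other.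

What do we want to know? How far has each bond changed at each saddle point? Is the bond common to both channels, C5-C1, as advanced as its neighbours in the ring? And how high does each saddle point stand?

A word on our measures comes in here: bond orders are Wiberg bond orders in the IAO basis and charges are IAO charges, at B3LYP-D3(BJ)/def2-SVP on the data set's geometries.

We take channel 2 and look at the four-membered ring. For the carbon-carbon bond against the new bond to hydrogen, at the transition state of channel 2, C1-H8 is further along than C5-C1. Against the old bond to hydrogen, at the transition state of channel 2, C5-C1 is less advanced than C8-H8. As an overall measure, on average the three forming and breaking bonds stand at 58% of their change in bond order at the transition state of channel 2. The atoms of the ring include H8 with a charge of 0.09 e and C1 with a charge of 0.11 e.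

We turn to channel 1 and ask the same of its ring. We find that C4-C1 is further along than C5-C1 at the transition state of channel 1, and at the transition state of channel 1, C5-C1 is less advanced than C8-C4. Overall, on average the three forming and breaking bonds stand at 51% of their change in bond order at the transition state of channel 1. Here the group that changes its place is a carbon, and the ring has C4 with a charge of -0.47 e and C1 with a charge of 0.22 e.

Now we need energies, and with them a convention: barriers are counted from the reactant as the data set optimised it on its own; unless something else is named they are given in electronic energy, in the gas phase, at B3LYP-D3/TZVP. The energies are the RGD1 data set's own, at B3LYP-D3/TZVP; the set assigned each saddle point to its reaction with a trained classifier and reports no path followed from any of them at a DFT level; bond orders and charges are ours, at B3LYP-D3(BJ)/def2-SVP on the data set's geometries.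

For the two saddle points, the calculation finds that from channel 1 to channel 2 the barrier in electronic energy at B3LYP-D3/TZVP in the gas phase (above the reactant as the data set optimised it on its own) goes down by 20.4 kcal/mol, from 85.7 kcal/mol to 65.3 kcal/mol. No winner is named among these channels: the data set holds further channels from this reactant that are not told here.

What do the product sides say? There we see that the reaction energy in electronic energy at B3LYP-D3/TZVP in the gas phase (between the molecules of the two sides, each as the data set optimised it on its own) on channel 2, 24.2 kcal/mol, is higher than that on channel 1, 16.5 kcal/mol.

Last, we set the two transition states side by side, one question at a time. Where do they stand between reactant and products? In the computed bond orders, the transition state is central in both channels. How do the mean shares compare? We read that the mean share of their change in bond order that the three forming and breaking bonds have made at the transition state of channel 2, 58%, is larger than that at the transition state of channel 1, 51%. And how evenly do the bonds of each ring share the change? On that count the synchronicity at the transition state of channel 1, 0.77, and that at the transition state of channel 2, 0.73, are about the same.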